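`CC(=O)[C:10]1=[CH:3][C@@H:2]2[CH:6]=[C:4](C(F)(F)F)[C@H:7]1[C:5](=O)[O:1]2`

C7-C5 and C2-O1 are the two bonds that break in `CC(=O)[C:10]1=[CH:3][C@@H:2]2[CH:6]=[C:4](C(F)(F)F)[C@H:7]1[C:5](=O)[O:1]2>>O=[C:5]=[O:1].CC(=O)[c:10]1[cH:7][c:4](C(F)(F)F)[cH:6][cH:2][cH:3]1`, and no bond forms between atoms that stand apart in the reactant. The step drawn here, read from left to right, is a retro-Diels-Alder loss of carbon dioxide from the bicyclic adduct of a 2-pyrone and an alkyne.

What is the reactant? `CC(=O)[C:10]1=[CH:3][C@@H:2]2[CH:6]=[C:4](C(F)(F)F)[C@H:7]1[C:5](=O)[O:1]2` has two bridgehead carbons, C2 and C7, each bearing one hydrogen and linked by three bridges of two atoms. One bridge is C3 and C10, joined by a double bond, with one hydrogen on C3 and the acetyl group on C10. The second is C6 and C4, also joined by a double bond, with one hydrogen on C6 and the trifluoromethyl group on C4. C10 and C4 both stand on C7. The third is the ester bridge: C5, a carbonyl carbon bound to C7, and O1, bound to C2.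

Which atoms leave? The third bridge departs, C5 with its carbonyl oxygen and O1, as `O=[C:5]=[O:1]`, and O1-C5 rises to a double bond.

What remains? `CC(=O)[c:10]1[cH:3][cH:2][cH:6][c:4](C(F)(F)F)[cH:7]1` holds a new benzene ring of C2, C3, C10, C7, C4 and C6. C7-C4, C7-C10, C6-C2 and C2-C3 gain double-bond character in it, and C4-C6 and C10-C3, double in the reactant, become ring bonds of the same kind. C2 and C7 are now ring carbons with one hydrogen each, and C7 stands between the carbons bearing the acetyl and trifluoromethyl groups.

Measured from the reactant at its lowest located minimum, the two barriers share one level, B3LYP-D3(BJ)/def2-SVP in the gas phase, which also gave geometries and harmonic frequencies; in this class one molecule passes through the saddle point. No vibration is ever at rest; what all of them keep at absolute zero is the zero-point energy, and its change enters the barrier. This step's barrier is 15.0 kcal/mol in electronic energy and 13.2 kcal/mol with zero-point energy: a correction of -1.8 kcal/mol. Over 356 counted steps of the class: a median correction of -1.7 kcal/mol, -1.9 kcal/mol to -1.5 kcal/mol for four in five; this step's correction lies inside that range. The rule to carry over: electronic barrier less 1.7 kcal/mol gives the barrier with zero-point energy, within 0.2 kcal/mol for at least four in five counted steps. Applied here the rule yields 13.3 kcal/mol, the calculation 13.2 kcal/mol; that leaves 0.1 kcal/mol, which is inside the margin.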